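`CC(C)[C:8](=[O:5])[CH:3]=[C:9]=[O:1].[CH2:10]=[O:4]>>CC(C)[C:8]1=[CH:3][C:9](=[O:1])[O:4][CH2:10][O:5]1`

`FC(F)(F)[C:8]([CH:3]=[C:9]=[O:1])=[O:5].[CH2:10]=[O:4]>>FC(F)(F)[C:8]1=[CH:3][C:9](=[O:1])[O:4][CH2:10][O:5]1`

Each of the two reactions drawn here, read from left to right, is a [4+2] cycloaddition of an alpha-oxoketene with a carbonyl compound to a 1,3-dioxin-4-one.

The one change between the two structures is the group on C8: an isopropyl group in the isopropyl member, a trifluoromethyl group in the trifluoromethyl member. Everything else in the drawings is common to both. The first molecule in each is an alpha-oxoketene: C8 carries the ketone oxygen O5 and is joined to C3, a carbon bearing one hydrogen, and C3 is double-bonded to C9, the ketene carbon, which is double-bonded to O1. The second molecule is formaldehyde, with C10 double-bonded to O4. Two bonds form: O5-C10 and C9-O4. No bond breaks outright. O5-C8 drops to a single bond, as do C3-C9 and C10-O4, and C8-C3 rises to a double bond. C8 takes on no new neighbour; it is bonded to O5, one end of the new O5-C10 bond, and the changed group stands directly on it. Each product has a six-membered ring. Read round the ring, the atoms are C8, C3, C9, O4, C10 and O5: C9 keeps O1 as a carbonyl oxygen, C10 is a methylene between the two ring oxygens, and C8 still carries the group.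

The numbers compared are electronic energies in the gas phase; no lower barrier is named where the two lie within 1.0 kcal/mol; the energies at both levels rest on the geometries optimised at B3LYP-D3(BJ)/def2-SVP; a barrier means, for both members, the height above the separated molecules. The isopropyl member's barrier stands at 4.4 kcal/mol and the trifluoromethyl member's at 3.0 kcal/mol at M06-2X/def2-TZVP; the gap is 1.4 kcal/mol, and the lower barrier is the trifluoromethyl member's. The barriers at ωB97M-V/def2-TZVP are 3.0 kcal/mol for the isopropyl member and 2.3 kcal/mol for the trifluoromethyl member; at 0.7 kcal/mol apart the two are too close to call. Set against M06-2X/def2-TZVP, ωB97M-V/def2-TZVP moves the isopropyl member's barrier by -1.4 kcal/mol and the trifluoromethyl member's by -0.7 kcal/mol; with its sign, as the trifluoromethyl member's barrier less the isopropyl member's, the gap reads -1.4 kcal/mol and then -0.7 kcal/mol: a move of 0.7 kcal/mol. Over 628 counted pairs, made of 377 reactions of this class, a barrier's move has a median size of 1.3 kcal/mol, a gap's move one of 0.3 kcal/mol, and eight of ten gaps move by no more than 0.6 kcal/mol; counted over the 302 pairs whose gap is called at M06-2X/def2-TZVP: the same order at ωB97M-V/def2-TZVP in 245, the other order in none, too close to call in 57; this pair is one of those counted. Where a further pair of the class comes in, take the gap at M06-2X/def2-TZVP as the estimate of the gap at ωB97M-V/def2-TZVP, usually to within 0.6 kcal/mol; a barrier by itself moves by 1.3 kcal/mol in the median, at least twice as far as a gap (0.3 kcal/mol); these numbers leave aside how near either level comes to the truth. Worked on this pair: a move of 0.7 kcal/mol, beyond the allowance of 0.6 kcal/mol; and the order that is called at M06-2X/def2-TZVP cannot be called at ωB97M-V/def2-TZVP.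

How often such an estimate holds was counted on some computed cases of the class; for further cases it may hold less often.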